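`COC(=O)[C:5]1=[C:2](c2ccccc2)[O:10][C:4](=[O:3])[C:7]1=[O:1]`

Look at the ring in the drawing before anything else. Five atoms close it: C5, C2, O10, C4 and C7. What sits on them? C2 carries the phenyl group and is bonded to the ring oxygen O10. C5 carries the methyl ester group. C4 stands between O10 and C7 and bears the carbonyl oxygen O3, and C7 bears the carbonyl oxygen O1.

Here is the step as drawn: `COC(=O)[C:5]1=[C:2](c2ccccc2)[O:10][C:4](=[O:3])[C:7]1=[O:1]>>COC(=O)[C:5]([C:2](c1ccccc1)=[O:10])=[C:7]=[O:1].[C-:4]#[O+:3]`. As drawn, from left to right, this step is a loss of carbon monoxide from a furan-2,3-dione to an alpha-oxoketene.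

Which bonds go? Compare the two sides and you find two: O10-C4 breaks and C4-C7 breaks, so C4 leaves the ring with O3 as carbon monoxide, and C4-O3 rises to a triple bond. What about the atoms left in the chain? O10-C2 rises to a double bond, which gives you the ketone next to the phenyl group. C5-C2 drops to a single bond. C7-C5 rises to a double bond, and that gives you the ketene end.

Now to the calculation. The saddle point and the minima on both sides were optimised at B3LYP-D3(BJ)/def2-SVP, and every other level you meet here is a single point on those geometries. What happens to the barrier when you keep the geometries and change the level? Which way does each shift go, and by how much? Barriers are counted from the reactant at its lowest located minimum; unless something else is named they are given in electronic energy, in the gas phase, at B3LYP-D3(BJ)/def2-SVP.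

Start with the level that keeps the basis set: in electronic energy in the gas phase, the change from B3LYP-D3(BJ)/def2-SVP to B3LYP/def2-SVP//B3LYP-D3(BJ)/def2-SVP moves the barrier, counted from the reactant at its lowest located minimum, by 0.9 kcal/mol, which counts as about the same. For a second basis set, in electronic energy in the gas phase, the change from B3LYP-D3(BJ)/def2-SVP to B3LYP-D3(BJ)/6-31G(d)//B3LYP-D3(BJ)/def2-SVP lowers the barrier, counted from the reactant at its lowest located minimum, by 1.6 kcal/mol. For a third, in electronic energy in the gas phase, the change from B3LYP-D3(BJ)/def2-SVP to B3LYP-D3(BJ)/def2-TZVP//B3LYP-D3(BJ)/def2-SVP lowers the barrier, counted from the reactant at its lowest located minimum, by 4.4 kcal/mol. One level remains, and for it in electronic energy in the gas phase, the change from B3LYP-D3(BJ)/def2-SVP to ωB97X-D/def2-TZVP//B3LYP-D3(BJ)/def2-SVP moves the barrier, counted from the reactant at its lowest located minimum, by 0.1 kcal/mol, which counts as about the same.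

And the barriers themselves? Taken in the same order of levels, the barrier in electronic energy above the reactant at its lowest located minimum in the gas phase, always with the saddle point and the minima on both sides as optimised at B3LYP-D3(BJ)/def2-SVP, comes to 31.2 kcal/mol at B3LYP-D3(BJ)/def2-SVP, 32.1 kcal/mol at B3LYP/def2-SVP, 29.5 kcal/mol at B3LYP-D3(BJ)/6-31G(d), 26.8 kcal/mol at B3LYP-D3(BJ)/def2-TZVP and 31.0 kcal/mol at ωB97X-D/def2-TZVP.

Now look at the two ends of the path. Where do the separate products stand against the reactant at each of these levels? You begin with a 22.0 kcal/mol reaction energy in electronic energy between the separate, relaxed molecules of the two sides at B3LYP-D3(BJ)/def2-SVP in the gas phase. Beside it stands a 19.0 kcal/mol reaction energy in electronic energy between the separate, relaxed molecules of the two sides at B3LYP/def2-SVP//B3LYP-D3(BJ)/def2-SVP in the gas phase. The two other basis sets bring a 21.7 kcal/mol reaction energy in electronic energy between the separate, relaxed molecules of the two sides at B3LYP-D3(BJ)/6-31G(d)//B3LYP-D3(BJ)/def2-SVP in the gas phase and a 14.5 kcal/mol reaction energy in electronic energy between the separate, relaxed molecules of the two sides at B3LYP-D3(BJ)/def2-TZVP//B3LYP-D3(BJ)/def2-SVP in the gas phase. The series closes with a 14.8 kcal/mol reaction energy in electronic energy between the separate, relaxed molecules of the two sides at ωB97X-D/def2-TZVP//B3LYP-D3(BJ)/def2-SVP in the gas phase.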